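Let us write the bonds on the board, and the step is `CC(C)(C)[C@:10](C)([C:6](=[O:1])[O-:3])[N+:9](=[O:8])[O-:2]>>CC(C)(C)/[C:10](C)=[N+:9](/[O-:8])[O-:2].[C:6](=[O:1])=[O:3]`. One bond breaks, C6-C10, and no bond forms between atoms that start apart. Around that break the drawing rewrites other bonds too: C6-O3 rises to a double bond, C10-N9 rises to a double bond, and N9-O8 drops to a single bond.

Now we read the formal charges as drawn. In the reactant, O3 and O2 each carry a minus charge and N9 carries a plus. In the products, O3 is neutral and sits with O1 on C6 in carbon dioxide, while O8 and O2 both carry a minus charge on N9. C10 starts with four neighbours, a methyl group, a tert-butyl group, C6 and N9, and ends with three.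

The step drawn here, read from left to right, is a loss of carbon dioxide from a nitroacetate anion.

So we have our questions. How high is the saddle point between these two ends? Is that height one number, or does it depend on how we compute it? And where does the step end relative to the reactant?

Let us fix our terms: unless something else is named, barriers are counted from the reactant at its lowest located minimum and given in electronic energy, in a conductor-like polarizable continuum model of water, at ωB97M-V/def2-TZVP//B3LYP-D3(BJ)/ma-def2-SVP (with p functions on hydrogen); the geometries were optimised in that medium too. The climb to the saddle point comes out as a 19.8 kcal/mol barrier above the reactant at its lowest located minimum, in electronic energy at ωB97M-V/def2-TZVP//B3LYP-D3(BJ)/ma-def2-SVP (with p functions on hydrogen) in a conductor-like polarizable continuum model of water.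

We keep the same saddle point now and ask what other levels make of it. Keeping the structures of the saddle point and of the minima on both sides as B3LYP-D3(BJ)/ma-def2-SVP (with p functions on hydrogen) gave them, the barrier in electronic energy above the reactant at its lowest located minimum in a conductor-like polarizable continuum model of water is 15.2 kcal/mol at B3LYP-D3(BJ)/ma-def2-SVP (with p functions on hydrogen), 18.2 kcal/mol at M06-2X/def2-TZVP, 16.5 kcal/mol at PBE0-D3(BJ)/def2-TZVP, 18.2 kcal/mol at ωB97X-D/def2-TZVP and 19.8 kcal/mol at ωB97M-V/def2-TZVP.

Our last question is where the step leads. The step shows a reaction energy of 9.7 kcal/mol between the minima at the two ends of the path, in electronic energy at B3LYP-D3(BJ)/ma-def2-SVP (with p functions on hydrogen) in a conductor-like polarizable continuum model of water. It also shows a reaction energy of 11.8 kcal/mol between the minima at the two ends of the path, in electronic energy at ωB97M-V/def2-TZVP//B3LYP-D3(BJ)/ma-def2-SVP (with p functions on hydrogen) in a conductor-like polarizable continuum model of water.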